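What the forecaster could see: the structures, the bonds that change, the level and the medium. What it could not see: any number of the calculation.

The step as drawn is `COC(/C=C/C([c:5]1[cH:4][c:3]2c(OCO2)cc1)=O)=O.F[C:6](F)F>>[C:6]([C@@H:4]1[C:3]2C(=CC=[C:5]1C(=O)/C=C/C(OC)=O)OCO2)(F)(F)F`.

The drawing shows an attack of a small carbon radical on a carbon of a six-membered aromatic ring.

Reading the drawing: C4 is a ring carbon with one hydrogen, and it sits between C3 and C5 in the six-membered ring. C3 carries an oxygen of the five-membered ring that holds the methylene bridge. C5 carries the ketone carbonyl, and beyond that come a carbon-carbon double bond and a methyl ester. C6 is the carbon of the trifluoromethyl radical. The new bond is C4-C6, and nothing breaks as drawn. In the product C3-C4 and C5-C4 each drop to a single bond, and the unpaired electron is drawn on C3.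

The forecaster reasoned that the new bond should outweigh the stabilization lost from the ring. It reasoned that the oxygen on C3 would suit an electron-poor radical and would stabilize spin developing on C3. The forecaster expected the acyl group on C5 to make the ring less attractive in polar terms, but reasoned that spin on C5 should spread into the carbonyl and, mistakenly, into the unsaturated ester chain, which is only cross-conjugated with C5. The forecaster judged that donor help on one side and acceptor help on the other should lower the barrier relative to plain benzene. It reasoned that the radical and the ring should attract each other weakly ahead of the saddle point, and that this should keep the barrier down. The forecaster expected an early transition state with a long forming C4-C6 bond.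

Conventions for everything below: counting starts at the separated molecules, with gas-phase electronic energy.

The neural network potential OrbMol v2 produced both energies and geometries.

The calculation puts a 2.5 kcal/mol barrier on this step. The path started from one initial conformer.

The blind guess of 3.5 kcal/mol for the barrier was 1.0 kcal/mol too high.

Next comes a reaction energy that comes to -23.8 kcal/mol between the separate, relaxed molecules of the two sides.

Now the geometry, beginning with the two ring bonds at C4. The optimised structures have C3-C4 measuring 1.37 Å in the path's first minimum and C5-C4 measuring 1.41 Å at the path's reactant end. Then come C3-C4 measuring 1.39 Å at the saddle and C5-C4 measuring 1.43 Å in the transition state. The last pair is C3-C4 measuring 1.48 Å at the product end and C5-C4 measuring 1.52 Å at the path's product end.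

The new bond appears with a C4-C6 separation of 1.54 Å at the product end of the path. The same bond shows a C4-C6 length of 2.23 Å in the transition structure.

The guess of 2.32 Å for C4-C6 proved 0.09 Å too long. The potential imitates ωB97M-V/def2-TZVPD. The energy of the separated reactants was raised by four tenths of a kcal/mol, a correction fitted to DFT on like steps.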